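`[H]/[C-:5]=[O+:3]/[H].C/[C:2](=[N:7]/[H])[OH:1]`

Two bonds have to be made, C5-H7 and C5-O1, and two have to be broken, H7-N7 and O1-C2. The step is `[H]/[C-:5]=[O+:3]/[H].C/[C:2](=[N:7]/[H])[OH:1]>>[CH2:5]([OH:1])[OH:3].C[C:2]#[N:7]`. One reactant, `[H]/[C-:5]=[O+:3]/[H]`, carries C5 with a formal negative charge beside O3, which is drawn with a formal positive charge and bears a hydrogen. The other reactant, `[H]/[N:7]=[C:2](/C)[OH:1]`, holds the hydroxyl oxygen O1 and the nitrogen N7 on the same carbon, C2, which also bears a methyl group; H7 is the hydrogen on N7. C5 therefore takes up two things from a single partner, the hydroxyl group on one side and H7 on the other. What is left of that partner is `C[C:2]#[N:7]`, in which C2-N7 is drawn as a triple bond. C5 ends as the central carbon of `[OH:1][CH2:5][OH:3]`, with two hydroxyl groups, and its link to O3 is then drawn as a single bond.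

At the saddle point five of the six named atoms form a ring: C5, O1, C2, N7 and H7. The sixth atom, O3, lies outside this ring, and so does the changing bond C5-O3.

The saddle point and the minima on both sides were optimised at B3LYP-D3(BJ)/def2-SVP in the gas phase. The other levels are single points on those geometries. How high is the barrier of this transfer, and what does each of the other levels do to it? Before any energy is given, the convention has to be fixed: barriers are counted from the separated molecules; unless something else is named they are given in electronic energy, in the gas phase, at B3LYP-D3(BJ)/def2-SVP.

The geometry's own level contains a dispersion term, and its share can be separated off: at B3LYP-D3(BJ)/def2-SVP, in electronic energy, the D3(BJ) dispersion term lowers the barrier, counted from the separated molecules, by 3.2 kcal/mol. Next in the order of names stands a level with another functional and another basis set: in electronic energy in the gas phase, the change from B3LYP-D3(BJ)/def2-SVP to M06-2X/def2-TZVP//B3LYP-D3(BJ)/def2-SVP raises the barrier, counted from the separated molecules, by 5.1 kcal/mol. For the last level of the series, in electronic energy in the gas phase, the change from B3LYP-D3(BJ)/def2-SVP to ωB97M-V/def2-TZVP//B3LYP-D3(BJ)/def2-SVP raises the barrier, counted from the separated molecules, by 6.0 kcal/mol.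

With the shifts told, the barriers themselves can be set out in the same order of levels. For the geometry's own level the calculation gives a barrier of 9.7 kcal/mol in electronic energy above the separated molecules at B3LYP-D3(BJ)/def2-SVP in the gas phase. With the dispersion term left out, the same structures yield a barrier of 13.0 kcal/mol in electronic energy above the separated molecules at B3LYP/def2-SVP//B3LYP-D3(BJ)/def2-SVP in the gas phase. The single points that come next lead to a barrier of 14.9 kcal/mol in electronic energy above the separated molecules at M06-2X/def2-TZVP//B3LYP-D3(BJ)/def2-SVP in the gas phase. The series closes with a barrier of 15.7 kcal/mol in electronic energy above the separated molecules at ωB97M-V/def2-TZVP//B3LYP-D3(BJ)/def2-SVP in the gas phase.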